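`[H]/N=[C:7](/C)[O:1][CH:6]=O`

C7 carries a methyl group, a doubly bonded nitrogen with one hydrogen, and O1, and O1 links C7 to the formyl carbon C6, which bears a doubly bonded oxygen and H6: `[H]/N=[C:7](/C)[O:1][CH:6]=O>>[H]/N=[CH:7]/C.O=[C:6]=[O:1]`. The bonds that change in this step: a carbon-hydrogen bond forms, a carbon-hydrogen bond breaks, a carbon-oxygen bond breaks and a carbon-oxygen single bond becomes a double bond; the members of its class, steps that start from one molecule, drawn from two public data sets and recomputed here, share this pattern. For the class it counts which bonds change and which of them share an atom, nothing else in the molecule; no member has more than 9 non-hydrogen atoms. The reactant is one open-chain molecule of six non-hydrogen atoms, and no atom carries a formal charge. Across the carbon-nitrogen double bond the hydrogen on nitrogen is drawn trans to the methyl group, and thus cis to O1. H6 is the one hydrogen on C6, and it passes from C6 to C7. In the same step C7-H6 forms, C6-H6 breaks and C7-O1 breaks, while O1-C6 rises to a double bond. At the saddle point the reacting atoms C7, O1, C6 and H6 form a ring of four atoms. Two molecules result: an imine in which C7 now bears the former H6, and carbon dioxide, in which C6 holds O1 and the former formyl oxygen by double bonds. Geometries from B3LYP-D3(BJ)/def2-SVP; on them electronic energies in the gas phase, barriers from the minimum at the reactant end of the path. From B3LYP-D3(BJ)/def2-SVP to ωB97M-V/def2-TZVP this step's barrier goes from 54.4 kcal/mol to 59.7 kcal/mol: by +5.3 kcal/mol. The class's own record, 64 steps computed alike: a median move of +2.5 kcal/mol, eight of ten from +1.3 kcal/mol to +4.9 kcal/mol: this step lies over the upper end of that span. Add the class's median to a barrier at B3LYP-D3(BJ)/def2-SVP: in eight of ten or more of these steps the sum lay within 2.4 kcal/mol of the barrier at ωB97M-V/def2-TZVP; on a next step of the class allow for as much. For this step the sum of 54.4 kcal/mol and the median is 56.9 kcal/mol; the barrier at ωB97M-V/def2-TZVP is 59.7 kcal/mol, 2.8 kcal/mol away, outside the allowance; without the median the distance is 5.3 kcal/mol. This step belongs to the 64 steps counted.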